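Two bonds have to be made in `C[C:3](=[O:6])[CH:1]=[C:5]=[O:9].Clc1cccc([C:7]#[CH:4])c1>>C[c:3]1[o:6][cH:4][c:7](-c2cccc(Cl)c2)[c:5](=[O:9])[cH:1]1`: O6-C4 and C5-C7. The step drawn here, read from left to right, is a [4+2] cycloaddition of an alpha-oxoketene with an alkyne to a 4H-pyran-4-one. The alpha-oxoketene `C[C:3](=[O:6])[CH:1]=[C:5]=[O:9]` supplies the chain O6, C3, C1, C5. In it, C3 is a ketone carbon that bears a methyl group and has a double bond to O6; C1 carries one hydrogen, with a single bond to C3 and a double bond to C5; and C5, the ketene carbon, has a second double bond, to O9. The alkyne `[CH:4]#[C:7]c1cccc(Cl)c1` supplies C4 and C7, joined by a triple bond. It is a terminal alkyne: C4 carries one hydrogen, and C7 carries the meta-chlorophenyl group. The new bond O6-C4 joins the ketone oxygen to the terminal alkyne carbon, and the new bond C5-C7 joins the ketene carbon to the alkyne carbon that bears the aryl group. The product `C[c:3]1[cH:1][c:5](=[O:9])[c:7](-c2cccc(Cl)c2)[cH:4][o:6]1` has a six-membered ring made up of O6, C4, C7, C5, C1 and C3, in that order. Within this ring, C3-C1 rises to a double bond. O6-C3 drops to a single bond, and C1-C5 drops to a single bond. C4-C7, a triple bond in the alkyne, is a double bond in the product. A solvent model enters by single points alone, on the geometries optimised in the gas phase; one level serves throughout, B3LYP-D3(BJ)/def2-SVP, and the energies are electronic; a barrier is counted from the separated molecules. In the gas phase this step's barrier is 16.7 kcal/mol; in a conductor-like polarizable continuum model of toluene it is 18.5 kcal/mol: a change of +1.8 kcal/mol. In the class as counted, 277 steps, a median shift of +1.4 kcal/mol is found, and a span of +0.8 kcal/mol to +1.8 kcal/mol for eight of ten; this step, itself counted, lies at the upper edge of that span. For a further step that belongs to this class, add 1.4 kcal/mol to its barrier in the gas phase to estimate the one in the conductor-like model of toluene, the margin being 0.6 kcal/mol (so far does the span reach from its median); no error of a continuum model is in that margin, only the spread of the shift. Carried out on this step, the rule gives 16.7 kcal/mol plus 1.4 kcal/mol, that is 18.1 kcal/mol, and the calculation in the conductor-like model of toluene has 18.5 kcal/mol, and that leaves 0.4 kcal/mol, inside the margin; the barrier in the gas phase, left as it is, lies 1.8 kcal/mol from the value computed in the conductor-like model of toluene. With the geometries unchanged, a better level, ωB97M-V/def2-TZVP, gives this step a gas-phase barrier of 24.7 kcal/mol.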